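Note to self, for rereading later. The forecaster could see the structures, the bonds that change, the level, the medium and the question asked; it could see no number from the calculation.

The step as drawn: `Cl[C:2]#[C:1][CH2:8][O:5][CH:3]=[CH2:6]>>Cl[C:2]([CH2:6][CH:3]=[O:5])=[C:1]=[CH2:8]`.

As drawn, from left to right, this step is a propargyl Claisen-type [3,3]-sigmatropic rearrangement to an allene.

Reading the left side along the chain: C6 is the terminal methylene of the vinyl group and is double-bonded to C3. C3 carries O5, O5 is joined to the methylene C8, C8 sits on C1, and C1 is triple-bonded to C2, which carries the chlorine. On the right side, C6-C2 forms and O5-C8 breaks. Counting from C6 through C3, O5, C8 and C1 to C2 gives six atoms, so the new bond closes a ring of six reacting atoms. C3-O5 rises to a double bond and C6-C3 drops to a single bond, so C3 becomes the aldehyde carbon. C8-C1 rises to a double bond, and C1-C2 is drawn triple on the left and double on the right, so C8, C1 and C2 make up the allene. The chlorine stays on C2.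

The forecaster reasoned that the chlorine would stabilise a slightly positive C2 and would not hinder the approach much. It expected the barrier to lie near that of the parent propargyl case. That case should sit above the allyl one because the alkyne would have to bend toward an allene geometry and the new bond would form at a linear carbon. For the geometry, the forecaster pictured a fairly synchronous transition state. It expected the C6-C2 contact to stay open because longer-range overlap should suffice for the new bond. It expected O5-C8 to be clearly stretched because the carbon-oxygen bond should be the weaker one. The forecaster judged both bonds to be roughly half made and half broken, and it concluded that the transition state would be central.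

Now the calculation. Energies are given in electronic energy at ωB97M-V/def2-TZVP//B3LYP-D3(BJ)/def2-SVP in the gas phase and a barrier is counted from the reactant at its lowest located minimum, unless something else is named.

For the climb from the reactant, the calculation gives a 31.4 kcal/mol barrier at ωB97M-V/def2-TZVP//B3LYP-D3(BJ)/def2-SVP in the gas phase, in electronic energy, above the reactant at its lowest located minimum. The blind forecast of 32.0 kcal/mol for the barrier in electronic energy above the reactant at its lowest located minimum at ωB97M-V/def2-TZVP//B3LYP-D3(BJ)/def2-SVP in the gas phase turned out 0.6 kcal/mol too high, which counts as a hit.

The step as a whole comes with a -26.4 kcal/mol reaction energy at ωB97M-V/def2-TZVP//B3LYP-D3(BJ)/def2-SVP in the gas phase, in electronic energy, between the reactant and the product, each at its lowest located minimum.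

On to the geometry. The new bond shows C6-C2 measuring 1.51 Å at the product end of the path and C6-C2 measuring 2.03 Å at the transition state. The forecast of 2.25 Å for C6-C2 turned out 0.22 Å too long.

The carbon-oxygen bond that breaks shows O5-C8 measuring 1.42 Å at the reactant end of the path and O5-C8 measuring 1.59 Å at the transition state. Turning to that distance, the forecast of 1.90 Å for O5-C8 turned out 0.31 Å too long.

The motion across the top is next: the transition state has a single imaginary frequency of 503i cm-1. C6-C2 makes up 83% of the stretching of the two forming and breaking bonds in the imaginary mode, and O5-C8 makes up 17% of the stretching of the two forming and breaking bonds in the imaginary mode.

As for the path itself, along the path the bonds change in one stage.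

Then the bonding around the ring. Charges are IAO charges and bond orders are Wiberg bond orders in the IAO basis, at B3LYP-D3(BJ)/def2-SVP. The two bonds drawn as changing carry a bond order of 0.43 for C6-C2 at the transition state and a bond order of 0.71 for O5-C8. The drawn single bonds next to the breaking one carry a bond order of 1.29 for C3-O5 and a bond order of 1.22 for C8-C1. The other pair around the ring carry a bond order of 1.46 for C6-C3 and a bond order of 2.28 for C1-C2.

How far along is each bond? C6-C2 stands at 43% of its change in bond order, and O5-C8 stands at 25% of its change in bond order. C6-C2 is further along than O5-C8 at the transition state, and the structure has a synchronicity of 0.73 at the transition state. On average the two forming and breaking bonds stand at 34% of their change in bond order at the transition state. The blind forecast that the transition state would be central does not hold: this is an early transition state.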